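`CC(C)[CH:8]=[C:1]=O.COC(C)=[C:5]=[O:9]`

An isopropyl group and one hydrogen sit on C8, and a methoxy group and a methyl group sit on the carbon next to C5, in the reaction `CC(C)[CH:8]=[C:1]=O.COC(C)=[C:5]=[O:9]>>CO/C(C)=[C:5]1\[C@H:8](C(C)C)[C:1](=O)[O:9]1`.

The step drawn here, read from left to right, is a [2+2] cycloaddition of two ketenes to a 4-alkylidene beta-lactone (the diketene type).

One partner is the ketene `CC(C)[CH:8]=[C:1]=O`, in which C8 is doubly bonded to C1 and C1 is doubly bonded to an oxygen that bears no label. The other partner is the ketene `COC(C)=[C:5]=[O:9]`, in which C5 is doubly bonded to O9 and to the carbon with the methoxy and methyl groups. The product `CO/C(C)=[C:5]1/[O:9][C:1](=O)[C@H:8]1C(C)C` holds a four-membered ring of three carbons and one oxygen. On the product side, C8-C5 is a new bond and C1-O9 is a new bond. Of the double bonds drawn in the two ketenes, C8-C1 drops to a single bond and C5-O9 drops to a single bond. Outside the ring, C1 carries a carbonyl oxygen and C5 carries the double bond to the carbon with the methoxy and methyl groups. C8 has four different neighbours in the product and is drawn as a stereocentre with one configuration, and the double bond at C5 is drawn with a fixed geometry.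

All energies are electronic energies in the gas phase; one set of geometries, optimised at B3LYP-D3(BJ)/def2-SVP, serves both levels; each reaction energy is taken between the separate, relaxed molecules of the two sides.

This step's reaction energy is -39.5 kcal/mol at M06-2X/def2-TZVP and -41.3 kcal/mol at ωB97M-V/def2-TZVP: the reaction energy shifts by -1.8 kcal/mol.

Among the 134 steps counted for this class, the shift has a median of -1.9 kcal/mol, eight of ten from -2.5 kcal/mol to -1.3 kcal/mol; this step is among those counted and lies inside that span.

As to a further step of the class, take 1.9 kcal/mol off its reaction energy at M06-2X/def2-TZVP to estimate the one at ωB97M-V/def2-TZVP; the margin is 0.6 kcal/mol (how far the span above reaches from its median); it is the shift's spread that the margin measures: how near either level comes to the true value is another matter.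

Worked on this step, -39.5 kcal/mol less 1.9 kcal/mol makes -41.4 kcal/mol, where ωB97M-V/def2-TZVP gives -41.3 kcal/mol; the difference, 0.1 kcal/mol, is inside the margin.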